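Which bonds change in the reaction `C[C:1]#[N+:3][O-:5].CO[C@@H](C)[CH:7]=[O:2]>>CO[C@@H](C)[C@H:7]1[O:5][N:3]=[C:1](C)[O:2]1`, and what barrier does it carry? Five atoms make up the ring in which the bonds change at the saddle point: C1, N3, O5, C7 and O2, in that sequence around the ring, with O2 joined back to C1. As drawn, from left to right, this step is a 1,3-dipolar cycloaddition of a nitrile oxide to a carbonyl group.

One reactant is the nitrile oxide `C[C:1]#[N+:3][O-:5]`, whose chain runs from C1 through N3 to O5. C1 carries a methyl group and a triple bond to N3. N3 bears a formal positive charge, and O5, bonded to N3 alone, bears a formal negative charge. The other reactant is the aldehyde `CO[C@@H](C)[CH:7]=[O:2]`, whose carbonyl group is the double bond between C7 and O2. C7 carries one hydrogen and is joined to a stereocentre, a carbon that bears a methoxy group, a methyl group and a hydrogen. That stereocentre stands outside the ring of reacting atoms, and none of its bonds changes.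

Two bonds form. C1-O2 joins the carbon end of the nitrile oxide to the carbonyl oxygen, and O5-C7 joins the oxygen end of the nitrile oxide to the carbonyl carbon. C1-N3 drops to a double bond. O2-C7 drops to a single bond. N3-O5 is drawn as a single bond on both sides of the arrow.

The product `CO[C@@H](C)[C@H:7]1[O:5][N:3]=[C:1](C)[O:2]1` holds a new ring. In it C7 bears O2, O5, its hydrogen and the side chain with the methoxy group, C1 bears O2, the methyl group and a double bond to N3, and no atom carries a formal charge. C7 is a new stereocentre as drawn.

Both barriers count from the separated molecules, at B3LYP-D3(BJ)/def2-SVP, with geometries and harmonic frequencies of that level, as ideal gases at 298.15 K and 1 atm each; in this class two molecules meet at the saddle point. The Gibbs free energy of activation is the electronic barrier plus the changes in zero-point energy and thermal enthalpy, plus the entropy term, which is minus the temperature times the change in entropy. This reaction's barrier: 8.1 kcal/mol in electronic energy, 20.9 kcal/mol in free energy; the correction is +12.8 kcal/mol. Two molecules become one unit at the saddle point, so free motion turns into vibration: the entropy term alone comes to +12.3 kcal/mol. 47 reactions of the class are counted: their median correction is +13.7 kcal/mol, and four of five run from +12.7 kcal/mol to +14.8 kcal/mol; here it lies inside that range. What to try on a further reaction of the class: add 13.7 kcal/mol, allow a margin of 1.1 kcal/mol; at least four cases in five stayed inside that. Here: 8.1 kcal/mol plus 13.7 kcal/mol makes 21.8 kcal/mol, against 20.9 kcal/mol computed: 0.9 kcal/mol apart, inside the margin.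

How often such an estimate holds was counted on some computed cases of the class; for further cases it may hold less often.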